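What happens in this step, how high is its barrier and what does its transition state look like? The forecaster could see the structures and the bonds that change, along with the level and the medium; it could see no number of the calculation. The reaction as drawn is `[CH2:6]=[O+:9][O-:1].Fc1cccc([CH:4]=[CH2:5])c1>>Fc1cccc([C@H:4]2[CH2:6][O:9][O:1][CH2:5]2)c1`. The step drawn here, read from left to right, is a 1,3-dipolar cycloaddition of a carbonyl oxide to an alkene. Partner A is `[CH2:6]=[O+:9][O-:1]`, which bears O1, C6 and O9, and partner B is `[CH2:5]=[CH:4]c1cccc(F)c1`, which bears C4 and C5.

The structures can be read directly. C6 and O1 are the two ends of partner A, and O9 stands between them. C4 and C5 are the two carbons of the double bond in partner B, and the ring with its meta fluorine stands on C4. Two bonds form, C6-C4 and O1-C5. C6-O9 drops to a single bond, and C4-C5 drops to a single bond. The drawn product is a five-membered ring with two adjacent oxygens.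

The forecaster reasoned that partner A should be an extremely reactive dipole with a small gap between its frontier orbitals. It concluded that the barrier above the complex should be low. The forecaster reasoned that the aryl ring would delocalize a partial positive charge on C4. The forecaster expected O1 to advance on C5 first, and it expected C6 to close on C4 later. From this the forecaster expected the oxygen-carbon distance to be the shorter of the two forming bonds at the transition state. The forecaster reasoned that a strongly exothermic step with a low barrier should have an early transition state, with both forming bonds still long.

Now to the calculation, item by item. It locates an endo transition state with a single imaginary frequency of 191i cm-1. Of the stretching of the two forming bonds in the imaginary mode, C6-C4 makes up 56%. The carbon-carbon contact comes first here: the optimised structure has a C6-C4 distance of 2.48 Å at the transition state, and the forecast of 2.35 Å for C6-C4 is 0.13 Å shorter than the calculated value and counts as a hit. The oxygen-carbon contact stands at the same saddle point with an O1-C5 distance of 2.36 Å. The forecast of 2.15 Å for O1-C5 is 0.21 Å shorter than the calculated value. The closed ring has a C6-C4 distance of 1.55 Å at the product end of the path and an O1-C5 distance of 1.42 Å.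

The next item needs a definition: by bond order is meant the Wiberg bond order in the IAO basis, by charge the IAO charge, at B3LYP-D3(BJ)/def2-SVP. The saddle point has a C6-C4 bond order of 0.19 at the transition state and an O1-C5 bond order of 0.20. On average the two forming bonds stand at 19% of their change in bond order. The blind forecast that the transition state would be early holds: this is an early transition state. O1-C5 and C6-C4 are about equally far along at the transition state, with a synchronicity of 0.97 at the transition state. The two bonds drawn double in the partners stand there with a C6-O9 bond order of 1.44 at the transition state and a C4-C5 bond order of 1.67. Charge crosses between the partners as well. Partner A has taken up 0.04 e of charge at the transition state, and partner B has given up 0.04 e of charge at the transition state.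

Energies remain, and what follows is electronic energy at ωB97M-V/def2-TZVP on geometries from B3LYP-D3(BJ)/def2-SVP in the gas phase wherever nothing else is named, with each barrier counted from the complex of the two partners. The price of bending each partner into its saddle-point shape is the first of them. The electronic distortion energy of partner B at B3LYP-D3(BJ)/def2-SVP in the gas phase, 1.9 kcal/mol, is smaller than that of partner A, 3.1 kcal/mol. The contact between the partners comes out as an electronic interaction energy of -11.9 kcal/mol between the two distorted partners at the transition state at B3LYP-D3(BJ)/def2-SVP in the gas phase. Between the two ends of the path the calculation places a reaction energy in electronic energy between the minima at the two ends of the path at ωB97M-V/def2-TZVP//B3LYP-D3(BJ)/def2-SVP in the gas phase that comes to -62.0 kcal/mol. The remaining question is the height of the climb from the complex to the saddle point. The answer in the calculation is a 2.8 kcal/mol barrier in electronic energy above the complex of the two partners at ωB97M-V/def2-TZVP//B3LYP-D3(BJ)/def2-SVP in the gas phase. The blind forecast of 4.5 kcal/mol for the barrier in electronic energy above the complex of the two partners at ωB97M-V/def2-TZVP//B3LYP-D3(BJ)/def2-SVP in the gas phase lies 1.7 kcal/mol over the calculated value and counts as a hit.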